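Chloro member: `Cl[C:7]([CH:8]=[C:5]=[O:3])=[O:2].C=C[CH:9]=[O:6]>>C=C[C@@H:9]1[O:2][C:7](Cl)=[CH:8][C:5](=[O:3])[O:6]1`. Methyl member: `C[C:7](=[O:2])[CH:8]=[C:5]=[O:3].C=C[CH:9]=[O:6]>>C=C[C@@H:9]1[O:2][C:7](C)=[CH:8][C:5](=[O:3])[O:6]1`.

One class holds both reactions shown: taken from left to right as drawn, either one is a [4+2] cycloaddition of an alpha-oxoketene with a carbonyl compound to a 1,3-dioxin-4-one.

The single change: the chloro member has a chlorine atom on C7 where the methyl member has a methyl group. The left-hand side of each member holds two molecules. One is the alpha-oxoketene, with C5 double-bonded to O3 and to C8, and C8 joined to the carbonyl carbon C7, which carries O2. The other is propenal, whose aldehyde carbon C9 is double-bonded to O6 and carries the vinyl group. The right-hand side of each member is one molecule built around a six-membered ring. Its ring atoms in order are C9, O2, C7, C8, C5 and O6. New on the right are O2-C9 and C5-O6, the two bonds that form. No link between two atoms is gone outright. C7-C8 rises to a double bond, while O2-C7, C8-C5 and C9-O6 each drop to a single bond. The changed group sits on C7 on both sides: directly on an atom whose bonds change, and C7 is bonded to O2, one end of the new O2-C9 bond.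

One definition serves both members: right-hand side less left-hand side, taken between the separate, relaxed molecules of the two sides; which member has the lower, that is the more negative, reaction energy is said only for differences above 1.0 kcal/mol; the same structures, those optimised at B3LYP-D3(BJ)/def2-SVP, are used at both levels; the four reaction energies are electronic energies, computed for the gas phase.

Taken at M06-2X/def2-TZVP, the reaction energy is -20.1 kcal/mol in the chloro member's case and -30.6 kcal/mol in the methyl member's: the methyl member is lower in reaction energy by 10.5 kcal/mol.

At ωB97M-V/def2-TZVP the reaction energy of the chloro member is -18.3 kcal/mol and that of the methyl member -28.7 kcal/mol, so that the methyl member lies 10.4 kcal/mol lower.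

Run the methyl member's reaction forwards and the chloro member's backwards, on paper: the energy of that exchange is the methyl member's reaction energy less the chloro member's.

As the level changes, the chloro member's reaction energy shifts by +1.8 kcal/mol, the methyl member's by +1.9 kcal/mol; the difference reads -10.5 kcal/mol at M06-2X/def2-TZVP and -10.4 kcal/mol at ωB97M-V/def2-TZVP and so changes by 0.1 kcal/mol.

In this class, where 828 pairs of 470 reactions are counted, the median sizes are 1.9 kcal/mol for the shift of a reaction energy and 0.3 kcal/mol for the change of a difference; in eight pairs out of ten the change stays at 0.5 kcal/mol or less; a lower member is named at M06-2X/def2-TZVP in 571 pairs; at ωB97M-V/def2-TZVP that member stays lower in 531, gives way in none, and the call is too close in 40; this pair is one of the pairs counted for the class.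

In the case of one more pair from this class, take the difference as it stands at M06-2X/def2-TZVP and use that value at ωB97M-V/def2-TZVP: eight pairs out of ten stay within 0.5 kcal/mol; the ranking is kept in 531 of 571 ranked pairs; single reaction energies are shifted at least twice as much, 1.9 kcal/mol against 0.3 kcal/mol in the median; whether either level is right in itself, these counts do not say.

This pair: a change of 0.1 kcal/mol in the difference, within the 0.5 kcal/mol that covers eight pairs in ten; at M06-2X/def2-TZVP as at ωB97M-V/def2-TZVP, the lower reaction energy belongs to the methyl member.

How often such an estimate holds was counted on some computed cases of the class; for further cases it may hold less often.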